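`CC(C)(C)C[C@H](c1c(O)cc(-c2ccccc2)oc1=O)[S:4][CH:5]1[CH2:1][CH2:3][CH2:6][CH2:2][CH2:7]1`

The part that moves is the saturated carbon ring C5-C7-C2-C6-C3-C1, and you can trace it in this drawing:

`CC(C)(C)C[C@H](c1c(O)cc(-c2ccccc2)oc1=O)[S:4][CH:5]1[CH2:1][CH2:3][CH2:6][CH2:2][CH2:7]1`

What does that ring do? The step is a cyclohexane ring leaving its chair. Follow S4 outward from C5 and you reach a carbon bearing a neopentyl group and a pyranone ring, and that pyranone ring carries a hydroxyl group and a phenyl group. A neural network potential, OrbMol v2, supplied both geometries and energies.

The forecaster read this ring as a plain saturated carbocycle with a single substituent, and took the starting chair to be almost ideal, with every bond staggered and S4 pointing away from the ring's axial hydrogens. To leave it, the ring had to cross a half-chair-like region where several torsions flatten towards eclipsing, and the forecaster judged that torsional cost to dominate the barrier, starting from the value for the bare ring. Sulfur, with its long carbon-sulfur bonds and small angular demand, seemed unlikely to hinder or assist the motion much, especially as the ring could choose a path that kept S4 equatorial-like and put the flattened segment away from C5. The neopentyl-bearing carbon and the pyranone ring lay just beyond S4, free to rotate about the sulfur bonds and avoid clashes, though the forecaster allowed that they might lose a little dispersion contact with the ring's hydrogens. That loss was thought to lift the end point slightly, while the adaptable side chain offset it. The twist-boat kept some partial eclipsing and flagpole-type strain, and the forecaster committed to values close to those of the parent ring.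

What did the calculation find? The ring starts as a chair and ends as a twist-boat. The chair is the one in which S4 on C5 is equatorial. The ring's puckering amplitude goes from 0.57 Å in the chair to 0.59 Å at the top of the barrier and to 0.79 Å in the twist-boat. Now turn to the energies. All is gas phase and electronic energy, with the starting minimum as the zero. From there the ring makes a climb of 11.2 kcal/mol to the saddle point. Only one starting conformer was followed. How did the forecast fare on that climb? For the barrier the guess was 10.6 kcal/mol, 0.6 kcal/mol too low. The potential was trained to reproduce ωB97M-V/def2-TZVPD. The second minimum sits 5.5 kcal/mol above the first. And the end point? The guess for end minus start, 5.7 kcal/mol, lay 0.2 kcal/mol too high. That end minimum sits behind a return barrier of 5.7 kcal/mol. The step stops short of the other chair, which was not computed.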